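`C[CH:6](O)[CH2:7][N:9](N)[NH2:1]`

The forecaster thought at once of the ring: five reacting atoms, H1, N1, N9, C7 and C6, would have to hand a hydrogen over within a compact arrangement. The forecaster reasoned that such a ring would make the transfer costly. It reasoned further that the nitrogen fragment among the products would carry separated charges, and that separating charge within a small molecule should cost a great deal where no medium surrounds it. The forecaster concluded that the products should lie high above the reactant, and that the barrier should be high as well. The forecaster inferred that the transition state would be late. The forecaster pictured the carbon-carbon bond as largely broken there, and it expected the hydrogen to keep only a weak contact to its nitrogen. The forecaster expected some help from the hydroxyl group and from a loosely bound hydrogen on the terminal nitrogen, but it thought that this help would change little.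

What can be read from the drawing itself? The reactant is `CC(O)CN(N)N`, with labels `C[CH:6](O)[CH2:7][N:9](N)[NH2:1]`. Between reactant and products C6-C7 breaks, N1-H1 breaks, and C6-H1 forms. The products are `[H]/[N:1]=[N+:9](\[CH2-:7])N` and `CCO`. In the nitrogen fragment C7 is drawn with a negative formal charge and N9 with a positive one.

What must be known next is the geometry of the saddle point. The calculation gives lengths of 1.54 Å for C6-H1 and 2.63 Å for C6-C7 and 1.21 Å for N1-H1 at the transition state.

Distances alone do not say what share of its change each bond has made, and for that a definition is needed: the bond orders are of Wiberg's kind, in the IAO basis and the charges are IAO charges, at B3LYP-D3(BJ)/def2-SVP on the data set's geometries. On the carbon-carbon bond and the bond from nitrogen to hydrogen: the bond order of N1-H1 at the transition state, 0.57, is larger than that of C6-C7, 0.34. The calculation also gives C6-H1 with a bond order of 0.37 at the transition state. How far has each bond come? On the breaking carbon-carbon bond, C6-C7 has made 65% of its change in bond order. On the two bonds to the hydrogen, C6-H1 has made 39% of its change in bond order, and N1-H1 has made 38% of its change in bond order. Over all three, on average the three forming and breaking bonds stand at 47% of their change in bond order. The calculation finds a synchronicity of 0.81 at the transition state.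

Where does the charge sit at the saddle point? The calculation gives C7 with a charge of -0.23 e at the transition state and N1 with a charge of -0.47 e.

Now the energies, and before them the question of what they mean. Here the level is B3LYP-D3/TZVP in the gas phase and the energies are given in electronic energy, unless something else is named; a barrier is counted from the reactant as the data set optimised it on its own. Bond orders and charges are ours, at B3LYP-D3(BJ)/def2-SVP on the geometries of the RGD1 data set; the energies are that set's own, at B3LYP-D3/TZVP; the set assigned the saddle point to this reaction with a trained classifier, and it reports no path followed from it at a DFT level.

How high is the climb? The calculation gives a barrier in electronic energy at B3LYP-D3/TZVP in the gas phase (above the reactant as the data set optimised it on its own) that comes to 74.3 kcal/mol. Where do the products stand? The calculation gives a 32.8 kcal/mol reaction energy in electronic energy at B3LYP-D3/TZVP in the gas phase (between the molecules of the two sides, each as the data set optimised it on its own). What does the way back cost? The calculation gives a reverse barrier in electronic energy at B3LYP-D3/TZVP in the gas phase (above the separate products, each as the data set optimised it on its own) that comes to 41.6 kcal/mol.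

That leaves the items one by one. On the barrier: the blind forecast of 62.0 kcal/mol for the barrier in electronic energy at B3LYP-D3/TZVP in the gas phase (above the reactant as the data set optimised it on its own) lies 12.3 kcal/mol under the calculated value. On the carbon-carbon distance: the blind forecast of 2.15 Å for C6-C7 at the transition state is 0.48 Å shorter than the calculated value. On the distance from nitrogen to hydrogen: the forecast of 1.45 Å for N1-H1 is 0.24 Å longer than the calculated value. On the position of the saddle point: the blind forecast that the transition state would be late does not hold: the transition state is central.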